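I start with the frontier orbitals of the two molecules in this reaction: `CCC[C:8]#[N+:9][C-:7](C)C.COC(=O)[C:4]#[N:6]>>CCC[C:8]1=[N:9][C:7](C)(C)[N:6]=[C:4]1C(=O)OC`. The step drawn here, read from left to right, is a 1,3-dipolar cycloaddition of a nitrile ylide to a cyano group. Here partner A is `CCC[C:8]#[N+:9][C-:7](C)C`, which bears C7, C8 and N9, and partner B is `COC(=O)[C:4]#[N:6]`, which bears C4 and N6. One convention comes in now: what follows is free energy (low modes after Grimme, 1 atm) at ωB97M-V/def2-TZVP on geometries from B3LYP-D3(BJ)/def2-SVP in the gas phase, with each barrier counted from the separated molecules, wherever nothing else is named. Partner A has the HOMO of partner A at -4.9 eV at B3LYP-D3(BJ)/def2-SVP and the LUMO of partner A at 0.2 eV at B3LYP-D3(BJ)/def2-SVP. Partner B has the HOMO of partner B at -8.9 eV at B3LYP-D3(BJ)/def2-SVP and the LUMO of partner B at -2.1 eV at B3LYP-D3(BJ)/def2-SVP. Which pairing of filled and empty orbitals is the closer one? The gap from the HOMO of partner A to the LUMO of partner B at B3LYP-D3(BJ)/def2-SVP, 2.8 eV, is smaller than the gap from the HOMO of partner B to the LUMO of partner A at B3LYP-D3(BJ)/def2-SVP, 9.1 eV.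

Now to the drawing, which tells me what has to happen. Two bonds have to form, C8-C4 and C7-N6, and they close a ring. The product holds a five-membered ring. C8 carries a propyl chain, C7 two methyl groups, and C4 the ester group. C4-N6 and C8-N9 are each drawn triple on the left and double on the right. So what I want to know is how long the new bonds are at the transition state, how far each has come, and what it all costs.

The optimised structure, with a single imaginary frequency of 211i cm-1, has 2.27 Å for C8-C4 and 2.45 Å for C7-N6 at the transition state. In the product the two bonds come to a C8-C4 distance of 1.50 Å at the product end of the path and a C7-N6 distance of 1.46 Å. To judge progress I need a yardstick: by bond order is meant the Wiberg bond order in the IAO basis, by charge the IAO charge, at B3LYP-D3(BJ)/def2-SVP. C8-C4 stands at 20% of its change in bond order at the transition state, and C7-N6 stands at 14% of its change in bond order. As a pair, the forming bonds show a synchronicity of 0.84 at the transition state. Meanwhile C4-N6 stands with a bond order of 2.61 for C4-N6 at the transition state. Where on the path does that put us? This is an early transition state, and along the path the bonds change in one stage.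

Which partner has handed over electrons by this point? Partner A has given up 0.26 e of charge at the transition state, and partner B has taken up 0.26 e of charge at the transition state. What does it cost to bend each partner into shape? The electronic distortion energy of partner A at B3LYP-D3(BJ)/def2-SVP in the gas phase, 9.5 kcal/mol, is larger than that of partner B, 4.0 kcal/mol. Against that bill stands an electronic interaction energy of -21.0 kcal/mol between the two distorted partners at the transition state at B3LYP-D3(BJ)/def2-SVP in the gas phase.

How high is the climb, then? The calculation gives a 9.6 kcal/mol barrier at ωB97M-V/def2-TZVP//B3LYP-D3(BJ)/def2-SVP in the gas phase, in free energy (low modes after Grimme, 1 atm), above the separated molecules. And where does the step end? It comes out at a -53.3 kcal/mol reaction energy at ωB97M-V/def2-TZVP//B3LYP-D3(BJ)/def2-SVP in the gas phase, in free energy (low modes after Grimme, 1 atm), between the separate, relaxed molecules of the two sides.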